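Notes to self on the splitting of an acyl-nitrogen bond by dihydrogen. What the forecaster could see: the two drawn reactants, the two drawn products, the list of bonds that change, and the method. What it could not see: any energy, any length, any bond order from the calculation.

The reaction as drawn is `C=[N:7][C:6](=O)C(C)(C)O.[H][H]>>C=[NH:7].CC(C)(O)[CH:6]=O`. For naming, partner A is `[H][H]`, which bears Ha and Hb, and partner B is `C=[N:7][C:6](=O)C(C)(C)O`, which bears C6 and N7. Reading the drawing: C6 is a carbonyl carbon that carries the imine nitrogen N7 on one side and a carbon with two methyl groups and a hydroxyl group on the other. C6-Hb forms and N7-Ha forms, while Hb-Ha breaks and C6-N7 breaks. The reacting atoms close a ring of four atoms at the transition state.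

Now the forecast, kept short. The forecaster reasoned that dihydrogen offers neither a low empty orbital nor a lone pair. It reasoned that the molecule would therefore have to be distorted heavily before any new bonding could pay back. The forecaster thought the carbonyl oxygen and the nitrogen lone pair might help somewhat, but it expected that help to leave the intrinsic penalty nearly untouched, and from that came its guess for the barrier. The forecaster judged the bond balance to be roughly even, so it expected a transition state in the middle of the path. At that point it expected C6-Hb to be still long for a bond to hydrogen. It also expected C6-N7 to be clearly stretched from its starting distance.

On to the computed geometry, bond by bond. For the new bond at carbon, the optimised saddle point has C6-Hb at 1.81 Å at the transition state, and the forecast of 1.35 Å for C6-Hb is 0.46 Å shorter than the calculated value. For reference, the same bond ends as C6-Hb at 1.11 Å at the product end of the path. The acyl-nitrogen bond starts as C6-N7 at 1.39 Å at the reactant end of the path. At the saddle point the structure shows C6-N7 at 1.49 Å at the transition state; the forecast of 1.90 Å for C6-N7 is 0.41 Å longer than the calculated value. The other two distances of the four-membered ring are N7-Ha at 1.15 Å and Hb-Ha at 1.22 Å.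

How far has each bond come? A convention before that: by bond order is meant the Wiberg bond order in the IAO basis, by charge the IAO charge, at B3LYP-D3(BJ)/def2-SVP. Within dihydrogen, Hb-Ha has covered 75% of the way to its product bond order at the transition state. At nitrogen, N7-Ha has covered 66% of the way to its product bond order. At carbon, C6-Hb has covered 26% of the way to its product bond order, and C6-N7 has covered 19% of the way to its product bond order. Worth keeping: at the transition state, C6-Hb is less advanced than N7-Ha, and at the transition state, C6-N7 is less advanced than Hb-Ha. Over the whole ring, on average the four forming and breaking bonds stand at 46% of their change in bond order at the transition state. As to where the saddle point lies on the path: the blind forecast that the transition state would be central holds: this is a central transition state.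

Energies come next, and their convention has to be fixed: the level is M06-2X/def2-TZVP//B3LYP-D3(BJ)/def2-SVP in the gas phase and the energies are given in electronic energy, unless something else is named; a barrier is counted from the separated molecules. Splitting the climb between the two molecules, the electronic distortion energy of partner B at B3LYP-D3(BJ)/def2-SVP in the gas phase, 15.1 kcal/mol, is smaller than that of partner A, 38.2 kcal/mol. Against those costs stands an electronic interaction energy of -1.9 kcal/mol between the two distorted partners at the transition state at B3LYP-D3(BJ)/def2-SVP in the gas phase. The two sides of the reaction differ by a reaction energy of -2.1 kcal/mol in electronic energy between the separate, relaxed molecules of the two sides at M06-2X/def2-TZVP//B3LYP-D3(BJ)/def2-SVP in the gas phase. With the geometry method alone, the climb comes out as a 51.5 kcal/mol barrier in electronic energy above the separated molecules at B3LYP-D3(BJ)/def2-SVP in the gas phase. The number to remember for this step is a 58.0 kcal/mol barrier in electronic energy above the separated molecules at M06-2X/def2-TZVP//B3LYP-D3(BJ)/def2-SVP in the gas phase. The blind forecast of 72.0 kcal/mol for the barrier in electronic energy above the separated molecules at M06-2X/def2-TZVP//B3LYP-D3(BJ)/def2-SVP in the gas phase lies 14.0 kcal/mol over the calculated value.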